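A: Start with the bonds. In `Cc1[n:6][cH:9][c:1]([OH:7])[nH:3]1` the hydroxyl oxygen O7 sits on C1, and in `CC1=[N:6][C@@H:9]([OH:7])[C-:1]=[NH+:3]1` it sits on the neighbouring ring carbon C9. So C9-O7 forms and C1-O7 breaks, and the whole hydroxyl group moves over by one ring position.

B: What is left at C1?

A: As drawn, C1 keeps only its two ring neighbours and carries a formal negative charge, while N3 beside it carries the formal positive charge. C9 now holds four substituents: its hydrogen, O7, N6 and C1.

B: And the ring bonds around them?

A: C9-C1 drops to a single bond in the drawing, and C1-N3 rises to a double bond. The methyl group and the carbon that bears it take no part.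

B: What does the saddle point look like?

A: The reacting atoms O7, C1 and C9 form a ring of three atoms there, with the oxygen bridging the two carbons it moves between.

B: Where do the geometries come from?

A: The saddle point and the minima on both sides were optimised at B3LYP-D3(BJ)/def2-SVP. Every other level is a single point on those geometries. As a convention, energies are given in electronic energy at B3LYP-D3(BJ)/def2-SVP in the gas phase, unless something else is named, and a barrier is counted from the minimum at the reactant end of the path.

B: Then my questions are these. How much does the barrier move when the level changes? Which way does each change go? Take the levels one after another.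

A: Begin with the nearest relative of the geometry's own level: going from B3LYP-D3(BJ)/def2-SVP to B3LYP/def2-SVP//B3LYP-D3(BJ)/def2-SVP, in electronic energy in the gas phase, moves the barrier, counted from the minimum at the reactant end of the path, by 0.5 kcal/mol, which counts as about the same.

B: Next level?

A: There, going from B3LYP-D3(BJ)/def2-SVP to M06-2X/def2-TZVP//B3LYP-D3(BJ)/def2-SVP, in electronic energy in the gas phase, lowers the barrier, counted from the minimum at the reactant end of the path, by 2.1 kcal/mol.

B: And the remaining one?

A: For that one, going from B3LYP-D3(BJ)/def2-SVP to ωB97M-V/def2-TZVP//B3LYP-D3(BJ)/def2-SVP, in electronic energy in the gas phase, lowers the barrier, counted from the minimum at the reactant end of the path, by 6.1 kcal/mol.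

B: Now the barriers themselves, in the same order. How high is each?

A: According to the calculation, the barrier in electronic energy above the minimum at the reactant end of the path in the gas phase, always with the saddle point and the minima on both sides as optimised at B3LYP-D3(BJ)/def2-SVP, comes to 88.6 kcal/mol at B3LYP-D3(BJ)/def2-SVP, 89.1 kcal/mol at B3LYP/def2-SVP, 86.5 kcal/mol at M06-2X/def2-TZVP and 82.5 kcal/mol at ωB97M-V/def2-TZVP.

B: How far above the reactant does the product minimum lie? Start with the geometry's own level.

A: The calculation gives a reaction energy in electronic energy between the minima at the two ends of the path at B3LYP-D3(BJ)/def2-SVP in the gas phase that comes to 55.0 kcal/mol.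

B: And at the other end of the series of levels?

A: There the calculation gives a reaction energy in electronic energy between the minima at the two ends of the path at ωB97M-V/def2-TZVP//B3LYP-D3(BJ)/def2-SVP in the gas phase that comes to 49.4 kcal/mol.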